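`COC(OC)[N+:5](=[CH2:9])[B-:7](F)(F)[CH2:3]/[CH:2]=[CH:8]/C>>COC(OC)[N:5]([CH2:9][C@@H:8](C)[CH:2]=[CH2:3])[B:7](F)F`

`CC(C)[N+:5](=[CH2:9])[B-:7](F)(F)[CH2:3]/[CH:2]=[CH:8]/C>>CC(C)[N:5]([CH2:9][C@H:8](C)[CH:2]=[CH2:3])[B:7](F)F`

The two reactions shown share their class: either one, taken from left to right as drawn, is a transfer of the allyl group from boron to the imine carbon within the adduct of an allylborane with an imine, over a ring of six, giving an aminoborane.

In both reactions the same atoms carry the change: N5, B7 with its two fluorines, C9, and the chain C3, C2, C8 with a methyl group on C8. The left-hand side is one molecule, an adduct in which positively charged N5 is bound to negatively charged B7. C9 is a methylene end doubly bonded to N5, B7 also bears C3, and C8-C2 is the double bond of the chain. The right-hand side is again one molecule, an aminoborane with both formal charges gone. The C8-C9 bond is new, and the C3-B7 bond is lost. N5-C9 drops to a single bond, C8-C2 drops to a single bond, and C2-C3 rises to a double bond at the end of the chain. On the right, C8 has four different substituents: hydrogen, methyl, C2 and C9. The one group that differs stands on N5. In the dimethoxymethyl member it is a carbon bearing one hydrogen and two methoxy groups; in the isopropyl member it is a carbon bearing two methyl groups. On both sides this group is bonded directly to N5, an atom whose bonds change, and its central carbon lies two bonds from C9 and from B7.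

Neither the kind of energy nor the medium changes: each number is an electronic reaction energy in the gas phase; the four numbers rest on the structures optimised at B3LYP-D3(BJ)/def2-SVP; two reaction energies within 1.0 kcal/mol of each other are too close to call; otherwise the more negative one is named as the lower; both reaction energies are defined alike: the difference between the reactant and the product, each at its lowest located minimum, with the left-hand side subtracted.

The reaction energies at B3LYP/def2-SVP are -26.2 kcal/mol (the dimethoxymethyl member) and -21.1 kcal/mol (the isopropyl member); the difference comes to 5.1 kcal/mol, and the lower value belongs to the dimethoxymethyl member.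

At B3LYP-D3(BJ)/def2-SVP the dimethoxymethyl member shows a reaction energy of -26.1 kcal/mol, the isopropyl member one of -21.1 kcal/mol; the dimethoxymethyl member's reaction energy is the lower of the two, by 5.0 kcal/mol.

The difference, the isopropyl member's reaction energy less the dimethoxymethyl member's, is what a formal exchange would cost or give: the isopropyl member's reaction forwards together with the dimethoxymethyl member's backwards.

From B3LYP/def2-SVP to B3LYP-D3(BJ)/def2-SVP, +0.1 kcal/mol is the shift of the dimethoxymethyl member's reaction energy and 0.0 kcal/mol that of the isopropyl member's; the difference reads +5.1 kcal/mol at B3LYP/def2-SVP and +5.0 kcal/mol at B3LYP-D3(BJ)/def2-SVP and so changes by 0.1 kcal/mol.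

For this class the count runs over 182 pairs, which draw on 134 reactions: the median sizes are 0.6 kcal/mol for the shift of a reaction energy and 0.6 kcal/mol for the change of a difference; in eight pairs out of ten the change stays at 1.5 kcal/mol or less; for the 123 pairs that can be ranked at B3LYP/def2-SVP, the ranking at B3LYP-D3(BJ)/def2-SVP is the same in 85, reversed in 3 and too close to call in 35; this pair was itself counted for the class.

For one more pair from the class, no correction is applied: the difference at B3LYP/def2-SVP is taken over at B3LYP-D3(BJ)/def2-SVP, and eight times out of ten that misses by 1.5 kcal/mol or less; the lower member stays the lower in 85 of 123 pairs that can be ranked; for a single reaction energy the median shift, 0.6 kcal/mol, is not above the 0.6 kcal/mol by which a difference changes; whether either level is right in itself, these counts do not say.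

This pair: a change of 0.1 kcal/mol in the difference, within the 1.5 kcal/mol that covers eight pairs in ten; the ranking is the same both times: the dimethoxymethyl member lies lower at B3LYP/def2-SVP and at B3LYP-D3(BJ)/def2-SVP.

How often such an estimate holds was counted on some computed cases of the class; for further cases it may hold less often.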